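A: We stand at the reactant end of the path, and the whole step as drawn is `CCOC(=O)C[N+:6]([B-:9](F)(F)[CH2:7][CH:3]=[CH2:8])=[CH2:1]>>CCOC(=O)C[N:6]([B:9](F)F)[CH2:1][CH2:8][CH:3]=[CH2:7]`.

A: As drawn, from left to right, this step is a transfer of the allyl group from boron to the imine carbon within the adduct of an allylborane with an imine, over a ring of six, giving an aminoborane.

B: Stay at the reactant end. What is bonded to what there?

A: N6 carries the formal positive charge and has three neighbours: C1 by a double bond, B9, and the methylene of the ethyl ester arm. B9 carries the formal negative charge, two fluorines and C7. From C7 the allyl chain runs through C3 to C8, and the double bond is drawn between C3 and C8.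

B: C1 and C8 are each the end of a double bond. How are they linked?

A: Through the chain C1, N6, B9, C7, C3, C8, which has six atoms, so a bond between its two ends closes a ring of six.

B: And what does the product side ask for?

A: C8-C1 forms and C7-B9 breaks. C3-C7 rises to a double bond, C8-C3 drops to a single bond, and N6-C1 drops to a single bond. B9 keeps its two fluorines and N6, and neither B9 nor N6 carries a formal charge on that side.

B: Two bonds to follow, then, one forming and one breaking. Name the terms of the calculation.

A: Unless the sentence names something else, read every energy as electronic energy at B3LYP-D3(BJ)/def2-SVP in the gas phase and every barrier as measured from the minimum at the reactant end of the path. The charges are IAO charges and the bond orders are of Wiberg's kind, in the IAO basis.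

B: Where does the transition state lie?

A: The transition state comes at 45% of the stretch of the path in which the bonds change. Judged by how far the bond changes have come, the transition state is early. The reacting atoms form a ring of six atoms there, a boat.

B: What do the two bonds look like at that point?

A: Take C8-C1 and C7-B9: at 45% of the stretch of the path in which the bonds change, the electronic energy at B3LYP-D3(BJ)/def2-SVP in the gas phase is 9.1 kcal/mol above the minimum at the reactant end of the path, with C8-C1 at 2.13 Å (bond order 0.43), C7-B9 at 1.88 Å (0.55).

B: How high is the barrier?

A: The climb comes out as a barrier of 9.1 kcal/mol at B3LYP-D3(BJ)/def2-SVP in the gas phase, in electronic energy, above the minimum at the reactant end of the path. Beside it stands a barrier of 13.0 kcal/mol at ωB97M-V/def2-TZVP//B3LYP-D3(BJ)/def2-SVP in the gas phase, in electronic energy, above the minimum at the reactant end of the path.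

B: Do C8-C1 and C7-B9 change together or one after the other?

A: Along the path C8-C1 and C7-B9 change together. C8-C1 has made half of its change by 49% of the stretch of the path in which the bonds change, and C7-B9 has made half of its change by 53% of that stretch. The path has a single stage.

B: What do C8-C1 and C7-B9 show further along the path?

A: Take the same two bonds: at 77% of the stretch of the path in which the bonds change, the electronic energy at B3LYP-D3(BJ)/def2-SVP in the gas phase is 7.8 kcal/mol below the minimum at the reactant end of the path, with C8-C1 at 1.70 Å (bond order 0.88), C7-B9 at 2.26 Å (0.16). The point at 77% of that stretch is not the path's end: its energy stands 19.8 kcal/mol above the minimum at the product end of the path. The whole step carries a -27.6 kcal/mol reaction energy at B3LYP-D3(BJ)/def2-SVP in the gas phase, in electronic energy, between the minima at the two ends of the path.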